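`CO[C:2]1=[CH:3][CH:4]=[CH:7]C1.c1coc([CH:6]=[O:9])n1`

One group changes, and it is the group on C6. In one member C6 carries oxazol-2-yl. In the other it carries difluoromethyl. Nothing else differs. I write out the oxazol-2-yl reaction: `CO[C:2]1=[CH:3][CH:4]=[CH:7]C1.c1coc([CH:6]=[O:9])n1>>CO[C@@:2]12C[C@@H:7]([CH:4]=[CH:3]1)[C@@H:6](c1ncco1)[O:9]2`. The partner in the difluoromethyl member is `FC(F)[CH:6]=[O:9]`. The diene `CO[C:2]1=[CH:3][CH:4]=[CH:7]C1` serves both members.

I read the atoms off. The diene runs C2, C3, C4, C7, with the methoxy group on C2. The aldehyde brings C6 and O9. Two bonds form: C7-C6 and C2-O9. C6-O9 drops to a single bond. C3-C2 and C7-C4 each drop to a single bond. C4-C3 rises to a double bond.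

Now I place the change. C7-C6 forms at C6. The varied group therefore sits directly on an atom that gains a bond. O9 is bonded to C6, and C2-O9 forms at O9.

Three questions, then. What does the swap do to the barrier? Does the bond at C6 respond, or the bond at O9, or both? And where does the step end?

I need energies now. My convention from here on: the setting, unless another is named: electronic energy, ωB97M-V/def2-TZVP//B3LYP-D3(BJ)/def2-SVP, the gas phase, with a barrier measured from the separated molecules. I take the barrier question at once. In the calculation, from the difluoromethyl member to the oxazol-2-yl member the barrier in electronic energy above the separated molecules at ωB97M-V/def2-TZVP//B3LYP-D3(BJ)/def2-SVP in the gas phase goes up by 3.8 kcal/mol, from 6.1 kcal/mol to 9.9 kcal/mol.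

Now I open the two transition states and take the bonds in turn. I fix my terms: by bond order is meant the Wiberg bond order in the IAO basis, by charge the IAO charge, at B3LYP-D3(BJ)/def2-SVP. At the difluoromethyl transition state the reacting atoms form a ring of six atoms, endo. At the oxazol-2-yl transition state they form a ring of six atoms, endo.

I start where the group sits, at C6. How far has C7-C6 come in each member? What charge sits on C7, C2, C6 and O9? I take these in one go. The two members are about the same in the share of its change in bond order that C7-C6 has made, the charge on C7, the charge on C2, the charge on C6 and the charge on O9, all at the transition state.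

I move one atom along, to O9. How far has C2-O9 come? The share of its change in bond order that C2-O9 has made at the transition state of the difluoromethyl member, 21%, is smaller than that at the transition state of the oxazol-2-yl member, 30%.

Now each member on its own. Which of the two new bonds has come further? At the transition state of the difluoromethyl member, C7-C6 is further along than C2-O9. At the transition state of the oxazol-2-yl member, C7-C6 is further along than C2-O9.

Then the end of the step, with both new bonds in place. The reaction energy in electronic energy between the separate, relaxed molecules of the two sides at ωB97M-V/def2-TZVP//B3LYP-D3(BJ)/def2-SVP in the gas phase for the difluoromethyl member, -21.2 kcal/mol, is lower than that for the oxazol-2-yl member, -15.1 kcal/mol.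

One last look at the two barriers. The barrier in electronic energy above the separated molecules at B3LYP-D3(BJ)/def2-SVP in the gas phase for the difluoromethyl member, 2.2 kcal/mol, is lower than that for the oxazol-2-yl member, 8.4 kcal/mol.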